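Start where the forecaster started, with the drawing and nothing else: `C[C@@H:5]1[O:6][C:8](=O)[CH2:3][CH:1]=[C:9]1C1CC1>>C/[CH:5]=[C:9](/C1CC1)[CH:1]=[CH2:3].O=[C:8]=[O:6]`. The forecaster thought of the ring as a unit that should open in one event, with C3-C8 and C5-O6 both giving way. The step drawn here, read from left to right, is a retro-hetero-Diels-Alder loss of carbon dioxide from a 3,6-dihydro-2-pyranone to a diene.

Before we go on, read the drawing with me. The ring has six atoms. Walk round it and you meet C1, C3, C8, O6, C5 and C9. C5 carries the methyl group, C9 carries the cyclopropyl group, and C8 carries the carbonyl oxygen. C1-C9 is the double bond of the ring. What has to change? C3-C8 and C5-O6 break, C3-C1 and C9-C5 rise to double bonds, O6-C8 rises to a double bond, and C1-C9 drops to a single bond. You end up with a diene and carbon dioxide.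

How did the forecaster get from this drawing to a barrier? It reasoned that two strong sigma bonds must lengthen considerably before the transition state offers any stabilization. It also argued that the diene would gain only two pi bonds in return for the two sigma bonds lost. The barrier should therefore resemble those of thermal decarboxylations that need strong heating.

Which bond should give way further? The forecaster judged the carbon-oxygen bond at C5 to be the weaker and more polarizable one. It thought the methyl group on C5 would aid that cleavage. C5-O6 was expected to be the more advanced of the two, and C3-C8 should lag. Both bonds should be stretched but unbroken at the saddle point, and the departing carbon dioxide should still be bent. The forecaster concluded that the transition state would be central.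

Now leave the drawing and turn to the calculation. Unless something else is named, an energy here is an electronic energy at ωB97M-V/def2-TZVP on geometries from B3LYP-D3(BJ)/def2-SVP in the gas phase, and a barrier is counted from the minimum at the reactant end of the path. Take the balance of the step before the climb: it comes to a 3.9 kcal/mol reaction energy in electronic energy between the minima at the two ends of the path at ωB97M-V/def2-TZVP//B3LYP-D3(BJ)/def2-SVP in the gas phase. And how high is the climb itself? The calculation gives a barrier of 51.0 kcal/mol in electronic energy above the minimum at the reactant end of the path at ωB97M-V/def2-TZVP//B3LYP-D3(BJ)/def2-SVP in the gas phase. The blind forecast of 45.0 kcal/mol for the barrier in electronic energy above the minimum at the reactant end of the path at ωB97M-V/def2-TZVP//B3LYP-D3(BJ)/def2-SVP in the gas phase came out 6.0 kcal/mol too low.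

Next come the two breaking bonds, one at a time. Take the carbon-carbon bond: the optimised structures have C3-C8 at 1.52 Å at the reactant end of the path and C3-C8 at 1.79 Å at the transition state. The forecast of 2.35 Å for C3-C8 came out 0.56 Å too long. On the oxygen side, you find C5-O6 at 1.44 Å at the reactant end of the path and C5-O6 at 2.24 Å at the transition state. The forecast of 2.05 Å for C5-O6 came out 0.19 Å too short.

How far has each bond come? Bond orders are Wiberg bond orders in the IAO basis and charges are IAO charges, at B3LYP-D3(BJ)/def2-SVP. The bond order of C5-O6 at the transition state, 0.24, is smaller than that of C3-C8, 0.60. Put as progress, C5-O6 has made 74% of its change in bond order at the transition state, and C3-C8 has made 38% of its change in bond order. On average the two breaking bonds stand at 56% of their change in bond order. Around the rest of the ring you find a bond order of 1.30 for C3-C1, a bond order of 1.41 for C9-C5 and a bond order of 1.53 for O6-C8. The old double bond of the ring shows up with a bond order of 1.41 for C1-C9. For the charge on the oxygen, you read O6 with a charge of -0.34 e at the reactant end of the path and O6 with a charge of -0.45 e at the transition state.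

What does the path look like as a whole? The path runs in one stage, and along the path C5-O6 changes before C3-C8. The two scissions carry a synchronicity of 0.68 at the transition state. Where does that leave the saddle point on the path? The blind forecast that the transition state would be central holds: the transition state is central.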